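`[H]/N=C(\C)C(=O)/[NH+:5]=[C-:2]/[H].C=[CH2:4]`

The forecaster's first thought, on seeing the formal minus on C2 next to the formal plus on N5, would be a carbene in disguise. The forecaster pictured the nitrogen lone pair feeding into the empty orbital at C2, and it reasoned that such a carbon would be nucleophilic. The forecaster thought the neighbouring acyl group would pull some density back, but it judged that the amino character would remain the main one.

Let us put the two molecules on the board before we go on: partner A is `[H]/[C-:2]=[NH+:5]/C(=O)/C(C)=N/[H]`, which bears C2 and N5, and partner B is `C=[CH2:4]`, which bears H4 and C4. Reading the drawn structures, three atoms do the work. C2-H4 forms, C2-C4 forms, and C4-H4 breaks. The product is `[H]/N=C(\C)C(=O)[NH:5][CH2:2][CH:4]=C`. The reacting atoms H4, C2 and C4 make a ring of three at the saddle point.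

Now the rest of the forecast. The forecaster reasoned that a vinylic bond to hydrogen would be strong and its carbon not very hydridic. It expected the transfer of H4 to C2 to be costly for that reason, and it guessed a barrier above that of insertion into weaker bonds of this kind. On geometry, the forecaster pictured H4 roughly midway between C4 and C2 at the transition state, so C4-H4 should be stretched. It thought C2 would approach the hydrogen end-on, so the carbon-carbon distance should still be long at that point. Weighing a breaking bond partly gone against a new bond only starting, the forecaster concluded that the transition state would be central.

What does the calculation give us for the shape? We begin with the path itself: the path has a single stage. At its top we find lengths of 1.27 Å for C2-H4 and 2.26 Å for C2-C4 and 1.32 Å for C4-H4 at the transition state. For reference, the bond that breaks starts from a C4-H4 distance of 1.10 Å at the reactant end of the path, and the new carbon-carbon bond ends at a C2-C4 distance of 1.51 Å at the product end of the path.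

Distances are one way of asking how far things have gone; bond orders are another, and we need a convention: by bond order is meant the Wiberg bond order in the IAO basis, by charge the IAO charge, at B3LYP-D3(BJ)/def2-SVP. With that in hand, C2-H4 stands at 56% of its change in bond order at the transition state, and C2-C4 stands at 44% of its change in bond order. For the bond to be given up, C4-H4 stands at 56% of its change in bond order. As an overall figure, the three forming and breaking bonds have made 52% of their change in bond order on average, and the calculation attaches a synchronicity of 0.92 at the transition state.

We can also ask which way charge moves between the two molecules. In the calculation, partner A has taken up 0.11 e of charge at the transition state. On the frontier orbitals, the gap from the HOMO of partner B to the LUMO of partner A at B3LYP-D3(BJ)/def2-SVP, 4.9 eV, is smaller than the gap from the HOMO of partner A to the LUMO of partner B at B3LYP-D3(BJ)/def2-SVP, 5.8 eV.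

Now we turn to energies. A word on bookkeeping: what follows is electronic energy at ωB97M-V/def2-TZVP on geometries from B3LYP-D3(BJ)/def2-SVP in the gas phase wherever nothing else is named, with each barrier counted from the separated molecules. The calculation gives a barrier of 15.2 kcal/mol in electronic energy above the separated molecules at ωB97M-V/def2-TZVP//B3LYP-D3(BJ)/def2-SVP in the gas phase. How is the cost shared between the two molecules? At the level of the geometries, the 2.6 kcal/mol of electronic energy to distort partner A, the 16.0 kcal/mol of electronic energy to distort partner B and the electronic interaction energy of -10.8 kcal/mol between them add up to the barrier of 7.8 kcal/mol in electronic energy above the separated molecules at B3LYP-D3(BJ)/def2-SVP in the gas phase.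

That leaves us to go through the forecast item by item. On the height of the barrier: the blind forecast of 30.0 kcal/mol for the barrier in electronic energy above the separated molecules at ωB97M-V/def2-TZVP//B3LYP-D3(BJ)/def2-SVP in the gas phase came out 14.8 kcal/mol too high. On the carbon-carbon distance: the blind forecast of 2.40 Å for C2-C4 at the transition state came out 0.14 Å too long, which counts as a hit. On the bond from C4 to the migrating hydrogen: the forecast of 1.35 Å for C4-H4 came out 0.03 Å too long, which counts as a hit. On the position of the saddle point along the path: the blind forecast that the transition state would be central holds: this is a central transition state.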